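I need two new bonds and two broken ones, and this drawing names them: `C(=C\c1c(cccc1F)F)/C(Nc1cc2nc(C[NH2+:11][C@@:8]([O-:1])(Oc3ccccc3)OC(C)(C)C)[nH]c2cc1)=O.c1c[nH:9][c:6](=[O:4])cc1>>c1ccc(cc1)O[C@@:8]([OH:1])(OC(C)(C)C)[NH:11]Cc1nc2cc(NC(/C=C/c3c(F)cccc3F)=O)ccc2[nH]1.[n:9]1[c:6]([OH:4])cccc1`. O1-H9 forms. H11-O4 forms. N11-H11 breaks. N9-H9 breaks. That is my list, and I commit to it. The drawing shows a proton relay via 2-pyridone which converts a zwitterionic tetrahedral adduct into the neutral form.

Now I read the atoms around those bonds. C8 is the centre of the substrate. It carries O1, N11, a tert-butoxy oxygen and a phenoxy oxygen. O1 has a formal negative charge and bears no hydrogen. N11 has a formal positive charge and holds H11. N11 also carries a methylene group, joined to a benzimidazole ring. In the pyridone, N9 holds H9, and its neighbour C6 carries O4 as a carbonyl oxygen. So H9 moves from N9 to O1, and H11 moves from N11 to O4. Each molecule gives up one hydrogen and takes up another. In the products, O1 bears the former H9 and N11 is neutral. O4 bears the former H11, and N9 is a bare ring nitrogen.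

I want lengths next. How long are the two bonds that must break in the reactants? I find N11-H11 at 1.05 Å in the path's first minimum and N9-H9 measuring 1.04 Å at the path's reactant end. How long are the two new bonds in the products? I find O1-H9 measuring 1.00 Å at the product end and H11-O4 measuring 0.99 Å at the path's product end.

Now I go to the saddle point. Which of the two new bonds is shorter there? O1-H9 at the saddle point, 1.37 Å, is longer than H11-O4, 1.17 Å. Which of the two breaking bonds is more stretched? N9-H9 in the transition structure, 1.14 Å, is shorter than N11-H11, 1.34 Å.

Lengths alone leave me with one more question: what are the bond orders in that same structure? The Wiberg bond orders come from GFN2-xTB. The two new bonds show a bond order of 0.27 for O1-H9 at the saddle and a bond order of 0.49 for H11-O4. The two breaking bonds show a bond order of 0.38 for N11-H11 and a bond order of 0.61 for N9-H9.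

I also check the heavy-atom bonds at the two oxygens that take up hydrogen. What do C8-O1 and O4-C6 show? I read a bond order of 1.20 for C8-O1 and a bond order of 1.31 for O4-C6.

That leaves the energy. How high is this step, and where does it finish? For both answers, the zero is the starting minimum, with gas-phase electronic energy, except where stated; at the start of the path the molecules form one complex. The geometries and energies were taken from OrbMol v2, a neural network potential. The calculation gives this step a 5.0 kcal/mol barrier. Computed for the whole step, the balance is a -2.6 kcal/mol reaction energy from start to end of the path, where the products remain together as one complex. The barrier is that of one starting conformer. The potential approximates ωB97M-V/def2-TZVPD. A shift fitted to DFT on related steps lowered the energy of the saddle point by three tenths of a kcal/mol.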